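`[CH3:5][OH:6].CC(C)C/[CH:8]=[N:9]/C>>[CH2:5]=[O:6].CC(C)C[CH2:8][NH:9]C`

`[CH3:5][OH:6].COC(=O)c1ccc(/[CH:8]=[N:9]/C)cc1>>[CH2:5]=[O:6].COC(=O)c1ccc([CH2:8][NH:9]C)cc1`

Read from left to right, both reactions drawn here are of one class: each is an uncatalysed transfer of two hydrogens from an alcohol to an imine.

The single change between the two structures is the group on C8 of the imine: an isobutyl group in the isobutyl member, a 4-(methoxycarbonyl)phenyl group in the 4-(methoxycarbonyl)phenyl member. C8 gains a bond to hydrogen in the reaction, so the changed group sits directly on a reacting atom. The isobutyl group is a saturated chain of four carbons, attached through its methylene end and branched at the next carbon. The 4-(methoxycarbonyl)phenyl group is a benzene ring of six carbons, attached through one ring carbon, with a methyl ester on the ring carbon opposite.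

The rest of the drawing is common to both members. The alcohol is methanol, with H5 on C5 and H6 on O6. The imine has a double bond C8-N9, a methyl group on N9 and one hydrogen on C8. Two bonds form, H5-C8 and H6-N9, and two break, H5-C5 and O6-H6. C5-O6 rises to a double bond and C8-N9 drops to a single bond. The products are formaldehyde and an amine. In the amine, N9 keeps its methyl group and holds the former H6, and C8, now a methylene carbon, links N9 to the changed group.

Every barrier below is computed at B3LYP-D3(BJ)/def2-SVP in the gas phase; each structure is optimised at B3LYP-D3(BJ)/def2-SVP, and the harmonic frequencies are computed on it at the same level; at 1.0 kcal/mol or less a gap counts as too close to call; a barrier means, for both members, the height above the separated molecules; the free energies are for 298.15 K, each molecule taken as an ideal gas at 1 atm; at the saddle point the two molecules move as one: of two molecules' translation and rotation only one molecule's is left, and the free energy counts that loss where the electronic energy does not.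

The isobutyl member comes to a barrier of 19.4 kcal/mol in electronic energy, the 4-(methoxycarbonyl)phenyl member to one of 21.1 kcal/mol, a gap of 1.7 kcal/mol with the isobutyl member as the lower.

In free energy the barrier is 30.1 kcal/mol for the isobutyl member and 31.0 kcal/mol for the 4-(methoxycarbonyl)phenyl member; at 0.9 kcal/mol apart the two are too close to call.

From electronic energy to free energy the isobutyl member's barrier moves by +10.7 kcal/mol and the 4-(methoxycarbonyl)phenyl member's by +9.9 kcal/mol; the gap, the 4-(methoxycarbonyl)phenyl member's barrier less the isobutyl member's, goes from +1.7 kcal/mol to +0.9 kcal/mol: a move of 0.8 kcal/mol.

Across 192 counted pairs of 189 reactions in this class, the median size of a barrier's move is 10.4 kcal/mol, that of a gap's move 0.4 kcal/mol; 1.0 kcal/mol or less is the move of eight gaps in ten; of the 103 pairs whose gap is called in electronic energy, the order in free energy is the same in 88, the reverse in none and too close to call in 15; this pair is among those counted.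

Turning to a further pair of the class, the gap in electronic energy carries over to free energy as it is, within 1.0 kcal/mol in eight cases of ten; against a gap's 0.4 kcal/mol, a barrier's own median move is 10.4 kcal/mol: twice as much or more; none of these numbers says how accurate the harmonic treatment is.

With 0.8 kcal/mol, the move of this pair's gap lies within the allowance of 1.0 kcal/mol; the order of the two is called in electronic energy and too close to call in free energy.

How often such an estimate holds was counted on some computed cases of the class; for further cases it may hold less often.

Outside that comparison, on the same geometries, the more reliable ωB97M-V/def2-TZVP gives electronic barriers of 30.3 kcal/mol for the isobutyl member and 31.3 kcal/mol for the 4-(methoxycarbonyl)phenyl member.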